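Question: which bonds change when these two molecules combine, and what margin belongs on the barrier of a further step of the same class?

Answer: in `CC(=O)[N-:4][N+:6](C)=[CH2:2].CO[C:3](C)=[CH2:7]>>CO[C@:3]1(C)[N:4](C(C)=O)[N:6](C)[CH2:2][CH2:7]1`, an acetyl group sits on N4, which carries the negative charge, and a methyl group sits on N6, which carries the positive charge and is double-bonded to the methylene carbon C2. In the other molecule, C3 bears a methoxy group and a methyl group and is double-bonded to the methylene carbon C7. The step drawn here, read from left to right, is a 1,3-dipolar cycloaddition of an azomethine imine to an alkene.

The azomethine imine brings the chain of C2, N6 and N4, and the alkene brings C7 and C3. Two bonds form: C2-C7 joins the two methylene carbons, and N4-C3 joins the acetyl-bearing nitrogen to the carbon that holds the methoxy group. C2-N6 drops to a single bond, and C7-C3 drops to a single bond. The product is a five-membered ring with two adjacent nitrogens and no formal charge. C3 now bears the methoxy group, the methyl group, N4 and C7, and is drawn with a defined configuration; N4 now bears the acetyl group, N6 and C3.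

In this class two molecules meet at the saddle point; level, geometries and harmonic frequencies: B3LYP-D3(BJ)/def2-SVP; ideal gases, 298.15 K, 1 atm each; barriers count from the separated molecules. The transition state computed for this step is the endo one. Endo and exo go by the alkene's methyl group here, and not by its ether group. To the electronic barrier are added the changes in zero-point energy and thermal enthalpy and the entropy term, which is minus the temperature times the change in entropy. +14.6 kcal/mol: that is the correction of this step, whose barrier is 5.9 kcal/mol in electronic energy and 20.5 kcal/mol in free energy. At the saddle point the two partners travel and tumble as one body; the free motion that is lost shows in the entropy term, +13.8 kcal/mol by itself. The class is counted over 101 steps: their median correction is +14.6 kcal/mol, and four in five of them fall between +13.8 kcal/mol and +15.4 kcal/mol; the step told here lies inside that range. An estimate for a further step of the class: its electronic barrier and 14.6 kcal/mol on top, give or take 0.8 kcal/mol; at least four counted steps in five bear that out. Here: 20.5 kcal/mol by the sum, 20.5 kcal/mol by the calculation: 0.0 kcal/mol apart, inside the margin.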